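`O=[CH:1][NH:8]N[CH:3]=[O:9]`

The bonds to be made and broken are those among N8, C1, O9 and C3 in the step `O=[CH:1][NH:8]N[CH:3]=[O:9]>>O=[CH:1][O:9][CH:3]1N[NH:8]1`. Its class: steps of two public data sets, computed anew, in which bonds between the same elements form, break and change their order in the same pattern.

What is the reactant? It is a hydrazine with a formyl group on each nitrogen. Its open chain starts at the carbonyl carbon C1, which bears one hydrogen and an unlabelled oxygen. Next comes N8, with one hydrogen, and then a second nitrogen, also with one hydrogen. The chain ends at C3, which bears one hydrogen and the carbonyl oxygen O9. No ring is drawn, and no atom carries a formal charge.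

Which bond is lost, and which bonds are made? N8-C1 breaks, so the formyl carbon C1 parts from N8. C1-O9 forms in the same step, and C1 keeps its hydrogen and its carbonyl oxygen. N8-C3 forms as well, and C3-O9 drops to a single bond.

What is new in the product? It holds a ring of three atoms: C3, N8 and the second nitrogen, joined by a nitrogen-nitrogen bond that the step leaves in place. C3 now bears a hydrogen, O9 and both ring nitrogens. O9 links the ring to C1 as the single-bonded oxygen of a formate ester. Reactant and product are isomers, with no formal charge on either side.

What do the reacting atoms form between these two structures? At the saddle point, N8, C1, O9 and C3 form a ring of four atoms.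

Electronic energies in the gas phase, barriers from the minimum at the reactant end of the path; both levels on geometries from B3LYP-D3(BJ)/def2-SVP. From B3LYP/def2-SVP to B3LYP-D3(BJ)/def2-SVP this step's barrier goes from 74.1 kcal/mol to 73.6 kcal/mol: by -0.5 kcal/mol. Over 96 steps of the class, computed alike, that change has a median of -0.3 kcal/mol; its middle eight tenths run from -1.0 kcal/mol to +0.2 kcal/mol: this step lies inside that span. Between B3LYP/def2-SVP and B3LYP-D3(BJ)/def2-SVP the class's median move is small, -0.3 kcal/mol: on a next step of this class computed alike it is the allowance that counts: 0.7 kcal/mol around the barrier at B3LYP/def2-SVP with the median added, as in eight of ten or more of these steps. On this step itself 74.1 kcal/mol with the median added gives 73.8 kcal/mol, 0.2 kcal/mol from the 73.6 kcal/mol at B3LYP-D3(BJ)/def2-SVP: within that allowance; with nothing added the two barriers lie 0.5 kcal/mol apart; this step is itself among the 96 steps counted.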